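Which barrier and which lengths of the two changing bonds belong to the reaction `[Cl:6][c:1]1nc2c(cccc2)cc1[C@H]1N(C(/C=C/c2cc(Cl)ccc2)=O)N=C(c2ccc(cc2)[N+]([O-])=O)O1.c1[n-:9]ccc1>>N1N([C@@H](OC=1c1ccc([N+](=O)[O-])cc1)c1cc2c(n[c:1]1-[n:9]1cccc1)cccc2)C(=O)/C=C/c1cccc(c1)Cl.[Cl-:6]`?

At sight of the structures the forecaster thought that the ring nitrogen beside C1 would activate that carbon, because it could take up the negative charge of the addition. It reasoned that the ring substituent on the neighbouring carbon would hinder approach to C1. The forecaster judged the pyrrolide a weak nucleophile because its charge would be shared around its ring. The forecaster assumed that the two partners would attract each other, and it reasoned that part of this binding would be given up on moving to C1. Chloride should be a good leaving group, the forecaster argued. The forecaster pictured N9 close to bonding at C1 in the transition state, and it assumed that C1-Cl6 would be stretched beyond its usual length. The forecaster judged the barrier by setting the leaving group and the ring nitrogen against the weak nucleophile, the hindered approach and the lost binding.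

The step is an attack of an anionic nucleophile at a halogen-bearing aromatic carbon. In the reactants C1 bears Cl6 and N9 carries the negative charge of the pyrrolide ring; in the products C1 bears N9 and chloride is a separate ion. The bond C1-N9 forms and the bond C1-Cl6 breaks.

Both geometries and energies were produced by OrbMol v2, a neural network potential. Energies are gas-phase electronic energy, measured from the two partners' complex. The two sides of the step are separated by a -38.9 kcal/mol reaction energy from the first minimum to the last, the products lying together as one complex. How high is the saddle point between them? The computation finds a barrier that comes to 6.9 kcal/mol. The blind forecast of 15.0 kcal/mol for the barrier lies 8.1 kcal/mol over the calculated value. One arrangement and conformer of the partners was followed, and a lower one may exist.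

Now the bonds at the saddle point. GFN2-xTB supplied both the charges and the Wiberg bond orders. The computed structure has a bond order of 0.35 for C1-N9 in the transition state beside a bond order of 0.90 for C1-Cl6.

The lengths come next, beginning with the bond to nitrogen. The product has C1-N9 at 1.43 Å at the path's end, and the saddle point shows C1-N9 measuring 2.02 Å at the saddle point. The forecast of 1.90 Å for C1-N9 is 0.12 Å shorter than the calculated value.

For the bond to chlorine, the reactant has C1-Cl6 of length 1.74 Å at the reactant end of the path, and the saddle point shows C1-Cl6 at 1.79 Å at the saddle point. The forecast of 2.15 Å for C1-Cl6 is 0.36 Å longer than the calculated value. The potential approximates ωB97M-V/def2-TZVPD. The energy of the saddle point was lowered by three tenths of a kcal/mol, to agree with DFT on like steps.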